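Bonds to make and break in `C/[N:6]=[N+:5](\C)[N-:8]C(=O)C(F)(F)F.O=[N+]([O-])[CH:4]=[CH2:3]>>C[N:6]1[N:5](C)[N:8](C(=O)C(F)(F)F)[C@H:4]([N+](=O)[O-])[CH2:3]1`: N6-C3 and N8-C4 form, and no bond breaks outright. N6-N5 drops to a single bond, and C3-C4 drops to a single bond.

Now the partners, one at a time. `C/[N:6]=[N+:5](\C)[N-:8]C(=O)C(F)(F)F` is a chain of three nitrogens: N6 carries a methyl group and is double-bonded to N5, N5 carries the second methyl group and the formal positive charge, and N8 carries the formal negative charge and the trifluoroacetyl group. `O=[N+]([O-])[CH:4]=[CH2:3]` is nitroethene: C3 is the methylene end, and C4 bears the nitro group and one hydrogen.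

Which ends meet? The ends of the nitrogen chain are N6 and N8, and the drawn product pairs N6 with the methylene end and N8 with the carbon bearing the nitro group. Written out, `C[N:6]1[CH2:3][C@@H:4]([N+](=O)[O-])[N:8](C(=O)C(F)(F)F)[N:5]1C` is a saturated ring of five atoms, three nitrogens in a row and then two carbons: N6, N5, N8, C4, C3, and back to N6. Every substituent stays on its atom: the methyl groups on N6 and N5, the trifluoroacetyl group on N8, the nitro group on C4. Each of the three ring nitrogens ends up with three single bonds, and N5 and N8 are neutral as drawn, while the nitro group keeps its own formal charges. C4 is a stereocentre in the drawn product. Both new bonds belong to the same step. At the saddle point of that step the reacting atoms form a ring of five atoms, and its shape is exo.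

Each number in a solvent rests on single points at the gas-phase geometries, in electronic energy at B3LYP-D3(BJ)/def2-SVP, and is set against the gas phase; the barrier is counted from the complex of the two partners; up to 0.5 kcal/mol counts as about the same. The calculation finds a barrier of 10.7 kcal/mol in the gas phase. The conductor-like model lowers the barrier by 0.4 kcal/mol in acetonitrile and lowers it by 0.1 kcal/mol in toluene: both count as about the same as in the gas phase. SMD lowers the barrier by 0.7 kcal/mol in acetonitrile and lowers it by 0.4 kcal/mol in toluene: the second counts as about the same as in the gas phase. Which of the two continuum models is used, the conductor-like one or SMD, moves the barrier by no more than 0.5 kcal/mol for either solvent. By charge is meant the IAO charge. The labelled atoms are N5, N6 and N8 of the nitrogen chain and C3 and C4 of the two-carbon unit; at them N6-C3 and N8-C4 form, N6-N5 and C3-C4 drop to single bonds, and N5-N8 stands as a single line in both drawings. Signs aside, the labelled atoms bear 0.25 e less charge at the transition state than at the reactant end of the path. Take 100 steps computed alike whose labelled atoms bear over 0.10 e less charge, signs aside, at the transition state: acetonitrile in the conductor-like model lowers the barrier in 31 of them, leaves it about the same in 35 and raises it in 34; this step is among the 35 with about the same barrier; in SMD acetonitrile lowers this step's barrier.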